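`Oc1c[c:5](CCc2ccccc2)[c:1](-[c:4]2[c:7]([OH:3])cc(CCc3ccccc3)c[cH:8]2)[cH:6]c1`, molecule A, consists of a pair of benzene rings joined directly through the bond C4-C1, and each ring also carries a hydroxy group and a phenylethyl chain. On the ring of C1, the hydroxy group stands para to the axis. Next to the axis of molecule A, C7 bears a hydroxy group, C8 bears a hydrogen, C5 bears a methylene carbon and C6 bears a hydrogen.

`[H]/N=C(\N)c1ccc2c(c1)[c:9]([CH2:15]c1ccccc1)[c:11](-[c:10]1[c:13]([OH:17])c(Br)cc(C)[cH:16]1)[nH:12]2`, molecule B, joins a phenol ring to the pyrrole ring of an indole through the bond C10-C11. The phenol ring also carries bromine and a methyl group, and the benzene ring of the indole carries an amidine group. Around C10-C11 of molecule B, C9 bears a methylene carbon, N12 bears a hydrogen, C13 bears a hydroxy group and C16 bears a hydrogen.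

`CN(C)c1ccc(/C=N/NC(=O)[CH2:19][n:22]2c(-c3ccccc3)c(-c3ccccc3)[cH:20][c:25]2-[c:18]2[c:23](O)ccc[cH:24]2)cc1`, molecule C, joins a phenol ring to a pyrrole through the bond C25-C18. The pyrrole carries a pair of phenyl groups on neighbouring carbons, and the methylene carbon on N22 leads through a carbonyl group and a hydrazone to a dimethylaminophenyl ring. Of the four atoms beside the axis of molecule C, C23 bears a hydroxy group, C24 bears a hydrogen, N22 bears a methylene carbon and C20 bears a hydrogen.

The step, each time, is a turn around the bond between two aromatic rings, by way of the flat form. How do the barriers to this rotation rank across the set? Both geometries and energies are those of OrbMol v2, which is a neural network potential. Any estimate begins with the atoms that meet on each edge of the axis. Going through the plane brings C7 of molecule A past C6 and C8 past C5. Going through the plane brings C13 of molecule B past N12 and C16 past C9. At the top N22 of molecule C faces C24 and C20 faces C23.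

Numbers mean gas-phase electronic energy, measured from the first minimum. The first path gives a barrier of 15.7 kcal/mol for molecule A. One starting conformer of each molecule was followed. At the outset the twist about C4-C1 of molecule A is about 75°, at the top 0°, at the finish about 75°. At the top, where C7 of molecule A meets C6, O3···H6 is down to 1.92 Å. The end of molecule A lies 1.0 kcal/mol above the start.

The next calculation yields a 2.3 kcal/mol barrier for molecule B. The twist of one ring against the other of molecule B reads 3° at the top, against about 35° at the outset and about 40° at the finish. C9-C15 of molecule B turns as well on the way. Where C13 of molecule B passes N12, the nearest approach is O17···H12 at 1.92 Å. End minus start of molecule B comes to 0.6 kcal/mol, and the two count as level.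

The last path passes through a saddle point 8.0 kcal/mol above the start for molecule C. The twist about C25-C18 of molecule C goes from about 55° at the outset to 3° at the top and to about 70° at the finish. On the edge where N22 of molecule C faces C24, the closest contact at the top is H19···H24 at 1.87 Å. The end minus the start of molecule C is 0.2 kcal/mol, too little to call one the lower.

Each molecule has one located saddle point here, and more may exist. Those saddle points supply every barrier in this answer. The potential was trained to match ωB97M-V in def2-TZVPD. With the values in hand, the question can now be answered. Ranked by rising barrier: molecule B, molecule C, molecule A. Each axis has a hydroxy group on one edge of a benzene ring, whereas the partner ring is benzene in molecule A, indole in molecule B and pyrrole in molecule C. These molecules differ in more than the groups next to the axis.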